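Of the carbon-nitrogen bonds that the reaction `[CH:4]#[C:2]COc1ccc2c(=O)c(coc2c1)-c1ccc(cc1)O.c1cc(F)ccc1C[N:1]=[N+:6]=[N-:8]>>c1c(ccc(c1)C[n:1]1[n:6][n:8][cH:4][c:2]1COc1cc2c(cc1)c(=O)c(-c1ccc(O)cc1)co2)F` has to make, which is the shorter at the transition state, and what barrier belongs to that structure?

This is a cycloaddition of an azide to a terminal alkyne that gives the 1,5-triazole.

The labels let the structures be read directly. In the substrate, C2 and C4 are the two alkyne carbons. C4 carries one hydrogen, while C2 carries a methylene group whose oxygen joins it to the fused ring system, which bears the ring carbonyl and the hydroxyphenyl group. In the fluorobenzyl azide, N1 carries the benzylic methylene group, N6 is the central nitrogen with the formal positive charge, and N8 is the terminal nitrogen with the formal negative charge.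

The product holds a new five-membered ring. In it, C4-N8 and C2-N1 are new bonds, and C2, C4, N8, N6 and N1 make up the ring. C2 and N1 are bonded to each other there, so the methylene group and the fluorobenzyl group stand on neighbouring ring atoms. C4, with its hydrogen, is bonded to N8. Structures and energies were produced by OrbMol v2 (a neural network potential). The potential approximates ωB97M-V with def2-TZVPD. Energies and geometries both carry a correction from a small network taught on related steps at the potential's target DFT level.

The drawn structures leave the saddle point open. Does the bond at the hydrogen-bearing carbon or the bond at the substituted carbon have the shorter distance there? In the calculated structure, C2-N1 at the transition state, 2.19 Å, is longer than C4-N8, 2.08 Å. The closed ring has C4-N8 measuring 1.35 Å in the path's last minimum and a C2-N1 distance of 1.35 Å at the path's end.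

Do the electronic descriptions of these bonds show the same contrast? In what follows, GFN2-xTB yielded the Wiberg bond orders and the charges. The saddle point has a C4-N8 bond order of 0.30 at the saddle and a C2-N1 bond order of 0.23.

What of the bonds within each partner, the alkyne link C4-C2 and the azide links N1-N6 and N6-N8? In the alkyne unit, the computed structure has a C4-C2 bond order of 2.58. The azide unit shows an N1-N6 bond order of 1.49 and an N6-N8 bond order of 2.05.

How high, then, is this structure in energy, and where does the step finish? For the energies, values are gas-phase electronic energy, measured from the two partners' complex. The calculated step has a 23.8 kcal/mol barrier. Across the step, the calculation returns an energy change of -68.6 kcal/mol between the path's two minima. Just one starting arrangement and conformer of the partners was followed.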